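Look at the reactant `[n:4]1[n:2][cH:5][cH:7][cH:9][cH:6]1` before anything else. It is a six-membered ring in which the two nitrogens N4 and N2 are neighbours. N2 is joined to C5, N4 is joined to C6, and the carbons C7 and C9 lie between those two. Every carbon carries one hydrogen and there are no further groups anywhere.

Now the product, `[N:4]#[N+:2][CH-:5][CH:7]1[CH:6]=[CH:9]1`. What has happened to the ring? N4 has become a terminal atom, triply bonded to N2 as drawn, and N2 carries a formal positive charge. C5 carries the formal negative charge and hangs outside a three-membered ring made of C7, C6 and C9. You can read the bookkeeping straight off these two drawings. C6-N4 breaks, and that opens the six-membered ring. C6-C7 forms, and that closes the three-membered one. One bond forms, one bond breaks, and the remaining bonds are redrawn around them.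

How high is the saddle point between these two minima? Before you hear any energy you need the convention. Throughout, the level is B3LYP-D3(BJ)/def2-SVP in the gas phase and the energies are given in electronic energy, unless something else is named; a barrier is counted from the minimum at the reactant end of the path. The structures of the saddle point and of both minima were optimised at that level, and the other levels are single points on them.

At the geometry's own level the ring opening has a 99.6 kcal/mol barrier in electronic energy above the minimum at the reactant end of the path at B3LYP-D3(BJ)/def2-SVP in the gas phase. And where does the product lie? The same calculation finds a reaction energy of 73.7 kcal/mol in electronic energy between the minima at the two ends of the path at B3LYP-D3(BJ)/def2-SVP in the gas phase.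

What do you get once the dispersion term is left out of the name? The answer is a 99.1 kcal/mol barrier in electronic energy above the minimum at the reactant end of the path at B3LYP/def2-SVP//B3LYP-D3(BJ)/def2-SVP in the gas phase. For the shift, set against B3LYP-D3(BJ)/def2-SVP, B3LYP/def2-SVP//B3LYP-D3(BJ)/def2-SVP moves the barrier, counted from the minimum at the reactant end of the path, by 0.5 kcal/mol, which counts as about the same, both in electronic energy in the gas phase. The product end comes with a reaction energy of 72.5 kcal/mol in electronic energy between the minima at the two ends of the path at B3LYP/def2-SVP//B3LYP-D3(BJ)/def2-SVP in the gas phase.

Then take the remaining level. Here the step has a 99.7 kcal/mol barrier in electronic energy above the minimum at the reactant end of the path at M06-2X/def2-TZVP//B3LYP-D3(BJ)/def2-SVP in the gas phase, and between the two ends there is a reaction energy of 70.3 kcal/mol in electronic energy between the minima at the two ends of the path at M06-2X/def2-TZVP//B3LYP-D3(BJ)/def2-SVP in the gas phase. How does this barrier stand beside the one you heard at the start? Set against B3LYP-D3(BJ)/def2-SVP, M06-2X/def2-TZVP//B3LYP-D3(BJ)/def2-SVP moves the barrier, counted from the minimum at the reactant end of the path, by 0.1 kcal/mol, which counts as about the same, both in electronic energy in the gas phase.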